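`FC(F)(F)[C:2]1=[C:5](c2ccccc2)[C@@H:6]2CC[C@H:3]1[C:4]2=[O:1]>>[O+:1]#[C-:4].FC(F)(F)[C:2]1=[CH:3]CC[CH:6]=[C:5]1c1ccccc1`

`FC(F)[C:2]1=[C:5](c2ccccc2)[C@@H:6]2CC[C@H:3]1[C:4]2=[O:1]>>[O+:1]#[C-:4].FC(F)[C:2]1=[CH:3]CC[CH:6]=[C:5]1c1ccccc1`

The pair shown is made of two reactions of a single class: from left to right as drawn, a cheletropic loss of carbon monoxide from a cyclic ketone to a diene each time.

The trifluoromethyl member and the difluoromethyl member start from the same bridged skeleton. It is a ketone whose carbonyl carbon, C4, forms a one-atom bridge between the ring-junction carbons C3 and C6. A two-carbon methylene bridge also links C3 and C6, and the third bridge is made up of C2 and C5, joined by a double bond, with a phenyl group on C5. Each left-hand side is that one ketone. Each right-hand side holds two molecules: carbon monoxide, and a ring of six carbons with two double bonds. The carbon monoxide is made of C4 and O1, drawn with a negative charge on C4 and a positive charge on O1.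

The same bonds change in both members. C6-C4 and C3-C4 break, so C4 is no longer attached to the ring. C5-C2 drops to a single bond. C6-C5 rises to a double bond, and C2-C3 rises to a double bond. C4-O1 is drawn double on the left-hand side and triple on the right-hand side.

The one change of group is on C2: the difluoromethyl group carries a hydrogen where the trifluoromethyl group carries its third fluorine. On the left-hand side, this group sits on an atom whose bonds change, and C2 is next to C3, which is bonded to C4. On the right-hand side, the group is still on C2, now double-bonded to C3 and single-bonded to C5.

The reaction energies compared are electronic ones, from the single level B3LYP-D3(BJ)/def2-SVP; the four numbers rest on the structures optimised in the gas phase; right-hand side less left-hand side, taken between the separate, relaxed molecules of the two sides: that is either member's reaction energy; lower means further towards the negative; at 1.0 kcal/mol or less apart, two reaction energies are too close to call.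

The reaction energies in the gas phase are 12.9 kcal/mol (the trifluoromethyl member) and 14.2 kcal/mol (the difluoromethyl member); the difference comes to 1.3 kcal/mol, and the lower value belongs to the trifluoromethyl member.

Taken in a conductor-like polarizable continuum model of acetonitrile, the reaction energy is 14.5 kcal/mol in the trifluoromethyl member's case and 16.0 kcal/mol in the difluoromethyl member's, so that the trifluoromethyl member lies 1.5 kcal/mol lower.

The difference, the difluoromethyl member's reaction energy less the trifluoromethyl member's, is what a formal exchange would cost or give: the difluoromethyl member's reaction forwards together with the trifluoromethyl member's backwards.

Between the gas phase and the conductor-like model of acetonitrile the shifts in reaction energy are +1.6 kcal/mol for the trifluoromethyl member, +1.8 kcal/mol for the difluoromethyl member: the difference goes from +1.3 kcal/mol to +1.5 kcal/mol, a change of 0.2 kcal/mol.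

Within the class (320 counted pairs from 264 reactions), one reaction energy shifts by 2.3 kcal/mol and a pair's difference by 0.4 kcal/mol (median sizes); in eight pairs out of ten the difference changes by 0.9 kcal/mol at most; for the 192 pairs that can be ranked in the gas phase, the ranking in the conductor-like model of acetonitrile is the same in 175, reversed in none and too close to call in 17; this pair is part of that count.

For a pair of the class that was not counted, take the difference in the conductor-like model of acetonitrile to be its value in the gas phase: within 0.9 kcal/mol of that value eight times out of ten; the lower member stays the lower in 175 of 192 pairs that can be ranked; single reaction energies are shifted at least twice as much, 2.3 kcal/mol against 0.4 kcal/mol in the median; the accuracy of the continuum model is not what these counts test.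

This pair's own difference changes by 0.2 kcal/mol between the two settings, within the rule's 0.9 kcal/mol; the ranking is the same both times: the trifluoromethyl member lies lower in the gas phase and in the conductor-like model of acetonitrile.

How often such an estimate holds was counted on some computed cases of the class; for further cases it may hold less often.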